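Given `C[C@@H](c1cccc([N+](=O)[O-])c1)[CH:1]=[O+:3][BH3-:4]>>C[C@@H](c1cccc([N+](=O)[O-])c1)[CH2:1][O:3][BH2:4]`, the forecaster reasoned that boron on O3 should drain electron density from the carbonyl and leave C1 ready to take a hydride. The step drawn here, read from left to right, is a hydride shift from boron to carbon in the Lewis adduct of a borane and a carbonyl compound.

Read the drawing as you would read any substrate, starting at the boron. B4 carries H4 and two more hydrogens and is bonded to O3, and O3 is double-bonded to C1. The drawing puts a formal positive charge on O3 and a formal negative charge on B4. C1 carries one hydrogen of its own and is joined to a carbon that bears a methyl group and a phenyl ring, and that ring carries a nitro group. None of the bonds at that neighbouring carbon changes in the drawing. On the right of the arrow, the former H4 sits on C1. So the H4-C1 bond forms, the B4-H4 bond breaks, and C1-O3 drops to a single bond. O3 ends up neutral, with single bonds to C1 and B4, and boron ends up neutral with two hydrogens left.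

The forecaster thought the hydrogens on the negatively charged boron should be hydridic. It pictured the dative boron-oxygen bond turning into a covalent one as the hydrogen crossed to C1. The forecaster expected the nitrophenyl ring to pull only mildly on C1 through the saturated carbon between them. The methyl group was expected to push weakly the other way. The forecaster judged the step strongly downhill on account of the strong new carbon-hydrogen bond. The forecaster concluded that such a step should have an easy climb and a transition state resembling the reactant. The boron-hydrogen bond should be only moderately stretched at that point, and the new carbon-hydrogen bond should still be long. The forecaster guessed a figure for the barrier and a length for each of the two bonds, and it judged the transition state early.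

Now the energies. What follows is enthalpy at ωB97M-V/def2-TZVP on geometries from B3LYP-D3(BJ)/def2-SVP in the gas phase wherever nothing else is named, with each barrier counted from the minimum at the reactant end of the path. The calculation gives a barrier of 12.1 kcal/mol in enthalpy above the minimum at the reactant end of the path at ωB97M-V/def2-TZVP//B3LYP-D3(BJ)/def2-SVP in the gas phase. The blind forecast of 10.0 kcal/mol for the barrier in enthalpy above the minimum at the reactant end of the path at ωB97M-V/def2-TZVP//B3LYP-D3(BJ)/def2-SVP in the gas phase came out 2.1 kcal/mol too low. For the step from end to end, the computed figure is a -37.6 kcal/mol reaction energy in enthalpy between the minima at the two ends of the path at ωB97M-V/def2-TZVP//B3LYP-D3(BJ)/def2-SVP in the gas phase. The path has a single stage.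

Next, the geometry. The finished carbon-hydrogen bond has H4-C1 at 1.10 Å at the product end of the path. The optimised transition state has H4-C1 at 2.12 Å at the transition state. The forecast of 1.55 Å for H4-C1 came out 0.57 Å too short. The boron side has B4-H4 at 1.22 Å at the reactant end of the path and then B4-H4 at 1.24 Å at the transition state. The forecast of 1.30 Å for B4-H4 came out 0.06 Å too long, which counts as a hit.

The same structure has a single imaginary frequency of 237i cm-1. Of the stretching of the two forming and breaking bonds in the imaginary mode, H4-C1 makes up 99%.

To see what the electrons are doing, turn to the bonding. Charges are IAO charges and bond orders are Wiberg bond orders in the IAO basis, at B3LYP-D3(BJ)/def2-SVP. On the atoms of the hydrogen's move, B4 carries -0.25 e on B4 at the reactant end of the path and then -0.19 e on B4 at the transition state. C1 carries 0.28 e on C1 at the reactant end of the path and then 0.33 e on C1 at the transition state. H4 carries -0.02 e on H4 at the reactant end of the path and then -0.03 e on H4 at the transition state.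

The transition state has a bond order of 0.06 for H4-C1 and a bond order of 0.89 for B4-H4. Around O3 it has a bond order of 1.55 for C1-O3 and a bond order of 0.53 for B4-O3. H4-C1 stands at 3% of its change in bond order. B4-H4 stands at 8% of its change in bond order. On average the two forming and breaking bonds stand at 6% of their change in bond order. At the transition state, B4-H4 and H4-C1 are about equally far along. The blind forecast that the transition state would be early holds: the transition state is early.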